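`[CH:2]#[N+:9][NH-:5].CC(C)[C:3]1=[CH:8]CCC1`

Let's begin with the ring of five atoms in which the bonds change: C2, N9 and N5 on one partner, C3 and C8 on the other. Here you have the reaction as drawn, with those labels on the atoms: `[CH:2]#[N+:9][NH-:5].CC(C)[C:3]1=[CH:8]CCC1>>CC(C)[C@@:3]12CCC[C@@H:8]1[CH:2]=[N:9][NH:5]2`. As drawn, from left to right, this step is a 1,3-dipolar cycloaddition of a nitrile imine to an alkene.

Take the partners one at a time. In `[CH:2]#[N+:9][NH-:5]` you see a chain of three heavy atoms: C2 carries one hydrogen and a triple bond to N9, N9 has the formal positive charge, and N5 has the formal negative charge and one hydrogen. In `CC(C)[C:3]1=[CH:8]CCC1` you see a carbon ring of five atoms with a double bond between C3 and C8; C3 carries the isopropyl group, and C8 carries one hydrogen.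

Now go to the right of the arrow, to `CC(C)[C@@:3]12CCC[C@@H:8]1[CH:2]=[N:9][NH:5]2`. Two bonds form, C2-C8 and N5-C3, and that closes the ring of five you started from. Check the drawing for yourself: C8-C3 drops to a single bond and is shared by both rings, C2 and N9 are joined by a double bond, and N5 carries its hydrogen. C3 and C8 each have four neighbours in this structure.

We need two conventions for the path. Unless the sentence names something else, read every energy as electronic energy at B3LYP-D3(BJ)/def2-SVP in the gas phase and every barrier as measured from the complex of the two partners. The bond orders are of Wiberg's kind, in the IAO basis.

Put your eye on the two forming bonds, C2-C8 and N5-C3. 2% of the way along the stretch of the path in which the bonds change, the electronic energy at B3LYP-D3(BJ)/def2-SVP in the gas phase lies 5.9 kcal/mol above the complex of the two partners; C2-C8 measures 2.62 Å (bond order 0.06), N5-C3 measures 2.76 Å (0.05).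

How high is the barrier along this path? The calculation gives a 9.8 kcal/mol barrier at B3LYP-D3(BJ)/def2-SVP in the gas phase, in electronic energy, above the complex of the two partners. Right beside it stands a 12.1 kcal/mol barrier at ωB97M-V/def2-TZVP//B3LYP-D3(BJ)/def2-SVP in the gas phase, in electronic energy, above the complex of the two partners.

Where does the transition state lie? The transition state is reached at 27% of the stretch of the path in which the bonds change. How far have the two forming bonds changed at that point? At the transition state the two forming bonds stand, on average, at 23% of their change in bond order; under 40% counts as early and over 60% as late, so it is early; the per cent of the stretch measures something else, the place on the way. Along the path the bonds change in one stage.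

Back to C2-C8 and N5-C3, now at the transition state. 27% of the way along the stretch of the path in which the bonds change, the electronic energy at B3LYP-D3(BJ)/def2-SVP in the gas phase lies 9.8 kcal/mol above the complex of the two partners; C2-C8 measures 2.26 Å (bond order 0.27), N5-C3 measures 2.54 Å (0.17).

Note that the point at 27% of that stretch is not the path's end: its energy stands 67.7 kcal/mol above the minimum at the product end of the path. The step as drawn carries a reaction energy of -57.9 kcal/mol at B3LYP-D3(BJ)/def2-SVP in the gas phase, in electronic energy, between the minima at the two ends of the path.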